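`FC(F)(F)/[CH:4]=[CH:7]/[CH:1]=[CH2:5].CO/[CH:8]=[CH:2]/C#N`

Six carbon atoms make up the ring in which the bonds change: C5, C1, C7 and C4 of the diene `C=C/C=C/C(F)(F)F`, and C8 and C2 of its partner `CO/C=C/C#N`. In the labelled form the step is `FC(F)(F)/[CH:4]=[CH:7]/[CH:1]=[CH2:5].CO/[CH:8]=[CH:2]/C#N>>CO[C@@H:8]1[CH2:5][CH:1]=[CH:7][C@H:4](C(F)(F)F)[C@H:2]1C#N`. C4 carries the trifluoromethyl group, C8 the methoxy group and C2 the cyano group. C5-C8 forms and C4-C2 forms, which closes the cyclohexene `CO[C@@H:8]1[CH2:5][CH:1]=[CH:7][C@H:4](C(F)(F)F)[C@H:2]1C#N`. C1-C7 rises to a double bond. C5-C1 drops to a single bond, and so do C7-C4 and C8-C2. The saddle point located for this step has the exo shape.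

How high does this one saddle point lie, and how does the answer depend on the kind of energy in which it is quoted? A convention has to be fixed at this point: barriers are counted from the separated molecules; unless something else is named they are given in electronic energy, in the gas phase, at ωB97M-V/def2-TZVP//B3LYP-D3(BJ)/def2-SVP. For the bare surface the calculation finds a 26.3 kcal/mol barrier in electronic energy above the separated molecules at ωB97M-V/def2-TZVP//B3LYP-D3(BJ)/def2-SVP in the gas phase.

The vibrational terms come next, one at a time. With the zero-point term included, the same saddle point stands at a 27.7 kcal/mol barrier in electronic energy with zero-point energy above the separated molecules at ωB97M-V/def2-TZVP//B3LYP-D3(BJ)/def2-SVP in the gas phase. For the thermal term, going from electronic energy to enthalpy at B3LYP-D3(BJ)/def2-SVP in the gas phase moves the barrier, counted from the separated molecules, by 0.6 kcal/mol, which counts as about the same.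

What does the step to free energy do? In the plain harmonic treatment, going from electronic energy to free energy (harmonic, 1 atm) at B3LYP-D3(BJ)/def2-SVP in the gas phase raises the barrier, counted from the separated molecules, by 14.9 kcal/mol. The computed result is a 41.2 kcal/mol barrier in free energy (harmonic, 1 atm) above the separated molecules at ωB97M-V/def2-TZVP//B3LYP-D3(BJ)/def2-SVP in the gas phase.

Soft vibrations are the delicate part of such a free energy. In the treatment after Grimme the entropy of every vibration is placed between that of a harmonic oscillator and that of a free rotor, moving toward the rotor as the vibration gets softer, while zero-point energy and enthalpy remain harmonic. Applied to this case, it yields a 42.0 kcal/mol barrier in free energy (low modes after Grimme, 1 atm) above the separated molecules at ωB97M-V/def2-TZVP//B3LYP-D3(BJ)/def2-SVP in the gas phase.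

The remaining choice is the standard state. For the harmonic free energy, going from electronic energy to free energy (harmonic, 1 M) at B3LYP-D3(BJ)/def2-SVP in the gas phase raises the barrier, counted from the separated molecules, by 13.0 kcal/mol. With the Grimme treatment and that standard state, the optimised structures give a 40.1 kcal/mol barrier in free energy (low modes after Grimme, 1 M) above the separated molecules at ωB97M-V/def2-TZVP//B3LYP-D3(BJ)/def2-SVP in the gas phase.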